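`C[c:7]1[n:8][n:6][n:1](-c2ccccc2[N+](=O)[O-])[n:3]1>>C[C:7]#[N+:3][N-:1]c1ccccc1[N+](=O)[O-].[N:8]#[N:6]`

`C[c:7]1[n:8][n:6][n:1](-c2ccccc2C=O)[n:3]1>>C[C:7]#[N+:3][N-:1]c1ccccc1C=O.[N:8]#[N:6]`

One class holds both reactions shown: taken from left to right as drawn, either one is a loss of dinitrogen from a 2-substituted tetrazole to a nitrile imine.

The single change between the two structures is one group on the benzene ring: the nitro member carries a nitro group where the formyl member carries a formyl group. The left-hand side of each reaction is one molecule, built on a five-membered ring of four nitrogen atoms and one carbon atom. In ring order these atoms are N1, N6, N8, C7 and N3; C7 bears a methyl group and N1 bears the benzene ring. The right-hand side of each reaction is two molecules: dinitrogen, made of N6 and N8, and the nitrile imine, an open chain in which C7, N3 and N1 are joined in that order. In both reactions two ring bonds are gone, C7-N8 and N1-N6, and the five-membered ring is gone with them. The right-hand side has a triple bond between N6 and N8 and a triple bond between C7 and N3, where the left-hand side has ring bonds, and it carries a formal positive charge on N3 and a formal negative charge on N1. The changed group stands neither on an atom whose bonds change nor next to one. On both sides of each reaction it is attached to the benzene carbon adjacent to the carbon bonded to N1: that benzene carbon lies two bonds from N1, and the group's attached atom lies three bonds from N1.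

Structures are not part of the comparison: reactants and products are those of B3LYP-D3(BJ)/def2-SVP, and so are the harmonic frequencies; neither the level nor the medium changes: each number is a reaction energy at B3LYP-D3(BJ)/def2-SVP in the gas phase; lower means more negative or less positive, and a lower member is named only where the two differ by more than 1.0 kcal/mol; either member's reaction energy is a difference between the separate, relaxed molecules of the two sides: right-hand side less left-hand side; in the zero-point-corrected energy each molecule's electronic energy is raised by the zero-point energy of its harmonic vibrations.

For the reaction energy in electronic energy the calculation returns 13.7 kcal/mol for the nitro member and 16.2 kcal/mol for the formyl member; the nitro member's reaction energy is the lower of the two, by 2.5 kcal/mol.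

Taken in the zero-point-corrected energy, the reaction energy is 8.9 kcal/mol in the nitro member's case and 11.2 kcal/mol in the formyl member's: a difference of 2.3 kcal/mol, and the nitro member lies lower.

The formyl member's reaction energy less the nitro member's equals the energy of an exchange on paper, in which the formyl member's reaction runs forwards and the nitro member's backwards.

Between electronic energy and the zero-point-corrected energy the shifts in reaction energy are -4.8 kcal/mol for the nitro member, -5.0 kcal/mol for the formyl member; the difference between the two changes by 0.2 kcal/mol, from +2.5 kcal/mol to +2.3 kcal/mol.

From 46 reactions of this class 46 pairs were formed and counted: by size, reaction energies shift by 5.3 kcal/mol in the median and differences change by 0.2 kcal/mol; eight in ten differences change by no more than 0.3 kcal/mol; of 29 pairs with a lower member in electronic energy, that member is still the lower in the zero-point-corrected energy in 27, the other one in none, and the call is too close in 2; this pair was itself counted for the class.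

If a pair is a new one of this class, the difference in electronic energy serves as the estimate in the zero-point-corrected energy, to within 0.3 kcal/mol eight times out of ten; in 27 of the 29 ranked pairs the lower member stays the same; for a single reaction energy the median shift is 5.3 kcal/mol: at least twice a difference's 0.2 kcal/mol; agreement between the two settings is counted; the accuracy of the harmonic treatment is a separate matter.

The rule, applied to this pair, misses by 0.2 kcal/mol, within the 0.3 kcal/mol allowed; the ranking is the same both times: the nitro member lies lower in electronic energy and in the zero-point-corrected energy.

How often such an estimate holds was counted on some computed cases of the class; for further cases it may hold less often.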